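Begin with what the forecaster could see: the structures, the bonds that change, the level, the medium and the question. What could it not see? Any number of the calculation. Here is the step it was shown, with the substrate on the left and the allyl bromide beside it: `C(OCC#Cc1nc2c(cccc2)[n:2]c1)(C)=O.C=C[CH2:9][Br:3]>>[CH2:9]([n+:2]1c2ccccc2nc(C#CCOC(=O)C)c1)C=C.[Br-:3]`. As drawn, the step is a displacement of halide from an alkyl halide by the ring nitrogen of a pyridine-type ring. Read the drawing with me. N2-C9 forms and C9-Br3 breaks. Both reactants are neutral, while the products are a ring cation with a positive N2 and a bromide anion.

How high should the barrier be? The forecaster reasoned that nothing around the two molecules would stabilize the growing charge separation. It thought the allyl double bond would help by overlapping with the partly empty orbital at C9. It reasoned that bromide would be a good leaving group. The forecaster judged N2 a weak nucleophile and thought the second ring nitrogen and the alkynyl group would pull electron density away. It also saw a hydrogen of the fused benzene ring beside N2 as a mild hindrance. It expected the large ring system to offset part of this by stabilizing the developing dipole. Attractive contact between the reactants should also lower the energy of the transition state, the forecaster argued. The forecaster judged these effects together and guessed one figure for the barrier.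

What about the two changing bonds? The forecaster reasoned that ionic character would have to build up in C9-Br3 before the new bond could compensate. It expected N2-C9 to be well developed at the transition state but longer than in the product.

Now turn to the calculation. The origin of coordinates and energies is OrbMol v2, which is a neural network potential. The zero is the separate molecules, with gas-phase electronic energy, unless said otherwise.

How large is the barrier, then? This step carries a 31.2 kcal/mol barrier. The blind forecast of 21.0 kcal/mol for the barrier was 10.2 kcal/mol too low. A single initial conformer stands behind the barrier.

Where has the charge gone? Charges and Wiberg bond orders were computed with GFN2-xTB. The substrate has given up charge at the saddle point, and the allyl bromide has taken up charge at the transition state. How far have the two bonds changed? The calculation sets an N2-C9 bond order of 0.47 in the transition state beside a C9-Br3 bond order of 0.33.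

You can now take the lengths one at a time. For the new bond, the optimised structures give N2-C9 at 1.48 Å at the path's end against N2-C9 at 1.89 Å at the saddle point. The guess of 2.00 Å for N2-C9 ended up 0.11 Å too long.

What of the bond to bromine? Compare C9-Br3 at 1.96 Å at the path's start with a C9-Br3 length of 2.60 Å in the transition state. The guess of 2.48 Å for C9-Br3 proved 0.12 Å too short. The potential was fitted to ωB97M-V in def2-TZVPD.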